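A: Start with the reactant as drawn, `C[C:1](=O)[N:11](C)[CH2:12]CO`. C1 is the carbonyl carbon of an acetyl group, and its bond to N11 is an amide bond. N11 carries a methyl group and the methylene carbon C12, and C12 carries a second methylene group with a hydroxyl group on it.

B: Which bonds change?

A: Channel 1 is drawn as `C[C:1](=O)[N:11](C)[CH2:12]CO>>C/[N:11]=[CH:12]\CO.C[CH:1]=O`. C1-H12 forms, C12-H12 breaks, N11-C1 breaks, and C12-N11 rises to a double bond. The product side holds two molecules, `C/[N:11]=[CH:12]\CO` and `C[CH:1]=O`. At the transition state the reacting atoms C1, N11, C12 and H12 form a ring of four atoms.

B: The other channel has labels of its own, I see.

A: It does: `CN(C[CH2:3][OH:4])[C:1](C)=[O:7]>>CN(C[CH:3]=[O:4])[CH:1](C)[OH:7]`. C1 is the same carbonyl carbon, O7 is its oxygen, and C3 is the methylene carbon that bears the hydroxyl oxygen O4. C1-H3 and O7-H4 form, C3-H3 and O4-H4 break, C3-O4 rises to a double bond, and C1-O7 drops to a single bond. The product is one molecule, `C[CH:1]([OH:7])N(C)C[CH:3]=[O:4]`. The ring at the transition state has six atoms: C1, H3, C3, O4, H4 and O7.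

B: What would one expect from the structures alone?

A: The forecaster reasoned that a ring of four atoms would be cramped, with badly bent angles. It also reasoned that the breaking amide bond would give up a stabilisation from the nitrogen lone pair.

B: And for channel 2?

A: The forecaster expected a ring of six atoms to allow relaxed angles. It reasoned that the incoming proton would offset the negative charge developing on O7, and it thought that the oxygen on C3 would push electron density toward the departing hydride. It also judged that an amide carbonyl would accept a hydride less readily than a ketone. Even so, the forecaster expected that channel 2 would have the lower barrier, and it guessed a size for the gap between the two.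

B: For the energies, unless something else is named, an energy here is an electronic energy at B3LYP-D3/TZVP in the gas phase, and a barrier is counted from the reactant as the data set optimised it on its own. The energies are the RGD1 data set's own, at B3LYP-D3/TZVP; the set assigned each saddle point to its reaction with a trained classifier and reports no path followed from any of them at a DFT level; bond orders and charges are ours, at B3LYP-D3(BJ)/def2-SVP on the data set's geometries. On the two barriers: the blind forecast that channel 2 would have the lower barrier holds: the barrier in electronic energy at B3LYP-D3/TZVP in the gas phase (above the reactant as the data set optimised it on its own) on channel 1, 86.5 kcal/mol, is higher than that on channel 2, 59.4 kcal/mol. The blind forecast of 12.0 kcal/mol for the gap by which channel 2 would lie below the other, both barriers taken in electronic energy at B3LYP-D3/TZVP in the gas phase (above the reactant as the data set optimised it on its own), came out 15.1 kcal/mol too small.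

A: Set the two channels side by side, then. Channel 2 has the lower barrier of the two channels told here, and the barrier in electronic energy at B3LYP-D3/TZVP in the gas phase (above the reactant as the data set optimised it on its own) of channel 2 lies 27.1 kcal/mol below that of channel 1.

B: What do the two transition states look like?

A: The bond orders are of Wiberg's kind, in the IAO basis and the charges are IAO charges, at B3LYP-D3(BJ)/def2-SVP on the data set's geometries. In the ring of channel 1, C1-H12 stands at 60% of its change in bond order at the transition state of channel 1, C12-H12 stands at 69% of its change in bond order, and N11-C1 stands at 50% of its change in bond order. At the transition state of channel 1, C12-H12 is further along than N11-C1.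

B: And the ring of channel 2?

A: Of the two bonds that form, C1-H3 stands at 48% of its change in bond order at the transition state of channel 2, and O7-H4 stands at 48% of its change in bond order. Of the two that break, C3-H3 stands at 51% of its change in bond order, and O4-H4 stands at 48% of its change in bond order. At the transition state of channel 2, C1-H3, O7-H4, C3-H3 and O4-H4 are about equally far along, and the transition state is central in both channels.

B: What do the two product sides come to?

A: The reaction energy in electronic energy at B3LYP-D3/TZVP in the gas phase (between the molecules of the two sides, each as the data set optimised it on its own) on channel 1, 38.8 kcal/mol, is higher than that on channel 2, 22.0 kcal/mol.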